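What can be trusted before any calculation is the drawing. The nitrone `C/[N+:4]([O-:3])=[CH:6]/c1ccccc1Cl` has a methyl group on N4, and O3 is bonded to the same nitrogen. Its carbon C6 carries one hydrogen and an aryl ring with chlorine at the ortho position. The alkyne `N#CC[C:9]#[CH:8]` is terminal: C8 bears only hydrogen, and C9 bears a cyanomethyl group. The three-atom unit O3, N4, C6 therefore ends in an oxygen with no further group at one side and a carbon with an aryl ring at the other.

What has to be settled? Only the pairing: which alkyne carbon goes to which end. The drawing allows two answers. On the substituted carbon at oxygen path, `C/[N+:4]([O-:3])=[CH:6]/c1ccccc1Cl.N#CC[C:9]#[CH:8]>>C[N:4]1[O:3][C:9](CC#N)=[CH:8][C@@H:6]1c1ccccc1Cl`, C6-C8 forms and O3-C9 forms, giving `CN1OC(CC#N)=C[C@@H]1c1ccccc1Cl`. On the substituted carbon at carbon path, `C/[N+:4]([O-:3])=[CH:6]/c1ccccc1Cl.N#CC[C:9]#[CH:8]>>C[N:4]1[O:3][CH:8]=[C:9](CC#N)[C@@H:6]1c1ccccc1Cl`, C6-C9 forms and O3-C8 forms, giving `C[N:4]1[O:3][CH:8]=[C:9](CC#N)[C@@H:6]1c1ccccc1Cl`. Two bonds form on each path, and each product holds a five-membered ring. In both, C6-N4 drops to a single bond and C8-C9 drops to a double bond. The two products differ in where the cyanomethyl group stands on the ring: on the carbon bonded to O3, or on the carbon bonded to C6.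

What could be said from the structures alone? The forecaster reasoned that C6 with its ortho-substituted aryl ring would approach the unsubstituted end C8 more easily than C9 with its cyanomethyl arm. It reasoned that the small oxygen end would tolerate the substituted carbon. The forecaster thought that the cyanomethyl group would polarise the alkyne only weakly, with a methylene between the cyano group and the triple bond. The forecaster argued that the filled orbital of the alkyne would have its larger coefficient at C8 and the empty orbital of the nitrone its larger one at C6. It judged that both effects would point the same way. The forecaster expected that the substituted carbon at oxygen path would have the lower barrier. It guessed a size for the gap as well.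

Here the level is ωB97M-V/def2-TZVP//B3LYP-D3(BJ)/def2-SVP in the gas phase, energies are told in electronic energy and a barrier is measured from the separated molecules, save where something else is named. On the direction of the gap, the blind forecast that the substituted carbon at oxygen path would have the lower barrier holds: the barrier in electronic energy above the separated molecules at ωB97M-V/def2-TZVP//B3LYP-D3(BJ)/def2-SVP in the gas phase on the substituted carbon at oxygen path, 10.9 kcal/mol, is lower than that on the substituted carbon at carbon path, 12.3 kcal/mol. The blind forecast of 2.5 kcal/mol for the gap by which the substituted carbon at oxygen path would lie below the other, both barriers taken in electronic energy above the separated molecules at ωB97M-V/def2-TZVP//B3LYP-D3(BJ)/def2-SVP in the gas phase, came out 1.1 kcal/mol too large, which counts as a hit.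

What do the two saddle points look like? At each transition state the reacting atoms form a ring of five atoms, and the lengths of the two forming bonds are what has to be known. Progress along a bond needs a yardstick: bond orders are Wiberg bond orders in the IAO basis, at B3LYP-D3(BJ)/def2-SVP. The calculation has 2.19 Å for C6-C8 and 2.05 Å for O3-C9 at the transition state of the substituted carbon at oxygen path. For the rival, the optimised structure has 2.24 Å for C6-C9 and 2.00 Å for O3-C8 at the transition state of the substituted carbon at carbon path.

How much separates the two barriers, stated on its own? The barrier in electronic energy above the separated molecules at ωB97M-V/def2-TZVP//B3LYP-D3(BJ)/def2-SVP in the gas phase of the substituted carbon at carbon path lies 1.4 kcal/mol above that of the substituted carbon at oxygen path. Read as a choice between the two, the substituted carbon at oxygen path is favoured over the substituted carbon at carbon path, of the paths computed.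

Where on its path does each saddle point lie? On that question, the transition state is early in both paths. And how are the two forming bonds balanced in the rival? The optimised structure says that at the transition state of the substituted carbon at carbon path, O3-C8 and C6-C9 are about equally far along. Do the two paths part in how much bond change has happened by the saddle point? The two paths are about the same in the mean share of their change in bond order that the two forming bonds have made and the synchronicity, all at the transition state.

What remains to compare is the product end of each path, where the reaction energy in electronic energy between the separate, relaxed molecules of the two sides at ωB97M-V/def2-TZVP//B3LYP-D3(BJ)/def2-SVP in the gas phase on the substituted carbon at carbon path, -50.3 kcal/mol, is higher than that on the substituted carbon at oxygen path, -52.1 kcal/mol. One more question: how much does the gap hang on the energy method? The barrier in electronic energy above the separated molecules at B3LYP-D3(BJ)/def2-SVP in the gas phase on the substituted carbon at oxygen path, 7.1 kcal/mol, and that on the substituted carbon at carbon path, 7.5 kcal/mol, are about the same.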